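I read the drawing before anything else: `O=[N+]([O-])c1ccc([N:4]=[N+:7]=[N-:9])cc1.O=C[CH:8]=[CH2:2]>>O=C[C@@H:8]1[N:9]=[N:7][N:4](c2ccc([N+](=O)[O-])cc2)[CH2:2]1`. N4 carries the aryl ring, and that ring bears a nitro group opposite N4. N7 is the middle nitrogen of the azide chain and N9 is its free end. C8 carries the formyl group. C2 is a bare methylene end.

The step drawn here, read from left to right, is a 1,3-dipolar cycloaddition of an azide to an alkene.

Two bonds form, N4-C2 and N9-C8. C2-C8 drops to a single bond, and so does N4-N7. The product holds a ring of five atoms, with the formyl group on the ring carbon bonded to N9.

How high should the climb be? The forecaster reasoned that the nitro group drains electron density from the azide. It reasoned that the formyl group pulls down the frontier orbitals of the alkene as well. Two such electron-poor partners should make a poor match. That poor match should push the barrier up. The forecaster thought that C8 should take some nucleophilic push from N9, and that this should help a little, but it probably had the polarity backwards: the azide's nucleophilic end is N4, and the alkene's electrophilic carbon is C2. The s-cis arrangement should add a small conformational cost.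

What should the step release? Two pi bonds turning into two sigma bonds should make it strongly downhill. The lost conjugation between the alkene and the carbonyl should moderate that. Some lost delocalization in the aryl azide should moderate it further.

I need an energy now, so I fix the convention. The level is ωB97M-V/def2-TZVP//B3LYP-D3(BJ)/def2-SVP in the gas phase, the energies are given in electronic energy and a barrier is counted from the separated molecules, unless something else is named. The calculation gives a 17.2 kcal/mol barrier at ωB97M-V/def2-TZVP//B3LYP-D3(BJ)/def2-SVP in the gas phase, in electronic energy, above the separated molecules. The blind forecast of 20.5 kcal/mol for the barrier in electronic energy above the separated molecules at ωB97M-V/def2-TZVP//B3LYP-D3(BJ)/def2-SVP in the gas phase proved 3.3 kcal/mol too high.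

I keep the geometries and swap the method. On the geometries optimised at B3LYP-D3(BJ)/def2-SVP, the saddle point's and those of the minima on both sides, the barrier in electronic energy above the separated molecules in the gas phase comes to 10.9 kcal/mol at B3LYP-D3(BJ)/def2-SVP, 15.0 kcal/mol at B3LYP-D3(BJ)/def2-TZVP, 19.4 kcal/mol at M06-2X/def2-TZVP and 17.2 kcal/mol at ωB97M-V/def2-TZVP. Now I set two of these beside the starting point of that series. From B3LYP-D3(BJ)/def2-SVP to B3LYP-D3(BJ)/def2-TZVP//B3LYP-D3(BJ)/def2-SVP the barrier, counted from the separated molecules, rises by 4.1 kcal/mol; both barriers are in electronic energy in the gas phase. From B3LYP-D3(BJ)/def2-SVP to M06-2X/def2-TZVP//B3LYP-D3(BJ)/def2-SVP the barrier, counted from the separated molecules, rises by 8.5 kcal/mol; both barriers are in electronic energy in the gas phase.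

Last comes the medium, in four continuum settings. The barrier, counted from the separated molecules, moves by 0.9 kcal/mol on the way from the gas phase into a conductor-like polarizable continuum model of acetonitrile, at B3LYP-D3(BJ)/def2-SVP, in electronic energy: the two values count as about the same. I take the second. The barrier, counted from the separated molecules, moves by 0.7 kcal/mol on the way from the gas phase into the SMD (solvation model based on density) continuum model of acetonitrile, at B3LYP-D3(BJ)/def2-SVP, in electronic energy: the two values count as about the same. Then the third. The barrier, counted from the separated molecules, moves by 0.5 kcal/mol on the way from the gas phase into a conductor-like polarizable continuum model of toluene, at B3LYP-D3(BJ)/def2-SVP, in electronic energy: the two values count as about the same. And the fourth. The barrier, counted from the separated molecules, moves by 0.9 kcal/mol on the way from the gas phase into the SMD (solvation model based on density) continuum model of toluene, at B3LYP-D3(BJ)/def2-SVP, in electronic energy: the two values count as about the same.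

Now I follow the step to its end. The step has a reaction energy of -20.5 kcal/mol at B3LYP-D3(BJ)/def2-SVP in the gas phase, in electronic energy, between the minima at the two ends of the path. It also has a reaction energy of -25.4 kcal/mol at ωB97M-V/def2-TZVP//B3LYP-D3(BJ)/def2-SVP in the gas phase, in electronic energy, between the minima at the two ends of the path. The calculation adds a reaction energy of -28.7 kcal/mol at ωB97M-V/def2-TZVP//B3LYP-D3(BJ)/def2-SVP in the gas phase, in electronic energy, between the separate, relaxed molecules of the two sides. The blind forecast of -29.0 kcal/mol for the reaction energy in electronic energy between the separate, relaxed molecules of the two sides at ωB97M-V/def2-TZVP//B3LYP-D3(BJ)/def2-SVP in the gas phase proved 0.3 kcal/mol too low, which counts as a hit.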